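Question: what does this step make of its two molecules, and what margin does a further step of its class call for? In `C[C:2]#[N+:5][S-:7]`, a methyl group sits on C2, which is triply bonded to N5; N5 bears the positive charge, and S7, at the end of the chain, bears the negative charge. In `[CH:4]#[CH:8]`, ethyne, C4 and C8 each carry one hydrogen and share a triple bond. The reaction as drawn is `C[C:2]#[N+:5][S-:7].[CH:4]#[CH:8]>>C[c:2]1[n:5][s:7][cH:8][cH:4]1`. As drawn, from left to right, this step is a 1,3-dipolar cycloaddition of a nitrile sulfide to an alkyne. The product, `C[c:2]1[n:5][s:7][cH:8][cH:4]1`, is an isothiazole: a five-membered ring of three carbons, one nitrogen and one sulfur, drawn neutral. Two new bonds stand in it, C2-C4 and S7-C8. No bond is gone: C2-N5 and C4-C8, triple on the left, are ring bonds on the right. In the ring, C2 with its methyl group lies between N5 and C4, and C8 lies between C4 and S7. Only the level of the energy changes: the geometries are those of B3LYP-D3(BJ)/def2-SVP; all energies are electronic energies in the gas phase; reaction energies are differences between the separate, relaxed molecules of the two sides. This step's reaction energy is -81.5 kcal/mol at M06-2X/def2-TZVP and -87.1 kcal/mol at ωB97M-V/def2-TZVP: a shift of -5.6 kcal/mol. Within the class, over 396 counted steps, shifts run from -7.8 kcal/mol to -5.9 kcal/mol in eight cases of ten, with a median of -6.8 kcal/mol; this step, one of those counted, lies over that span. As to a further step of the class, its reaction energy at M06-2X/def2-TZVP less 6.8 kcal/mol stands for the one at ωB97M-V/def2-TZVP, usually to within 1.0 kcal/mol, as far as that span reaches from the median; what the margin covers is the shift's spread among the counted steps, not the error of either level. On this step: -81.5 kcal/mol less 6.8 kcal/mol gives -88.3 kcal/mol; the calculation at ωB97M-V/def2-TZVP has -87.1 kcal/mol, a gap of 1.2 kcal/mol, outside the margin.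

How often such an estimate holds was counted on some computed cases of the class; for further cases it may hold less often.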